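As drawn, the reactant `[CH2:8]=[C:3](/[CH:4]=[CH:6]\[CH3:5])c1cccc(F)c1` carries a fluorophenyl ring on C3, and C3 is also the carbon that bears the terminal methylene C8. From C3 the chain runs through C4 and C6 to the methyl carbon C5, which holds the migrating hydrogen H5. The fluorine sits on the aryl ring, at a position removed from the reacting atoms. In the product `[CH2:5]=[CH:6]/[CH:4]=[C:3](\[CH3:8])c1cccc(F)c1` the same aryl group still stands on C3, C8 has become a methyl group, and C5 is now a terminal methylene. The labelled reaction is `Fc1cccc([C:3](=[CH2:8])/[CH:4]=[CH:6]\[CH3:5])c1>>Fc1cccc(/[C:3]([CH3:8])=[CH:4]/[CH:6]=[CH2:5])c1`. Reading the two drawings against each other, H5-C5 breaks and H5-C8 forms. C5-C6 rises to a double bond, as does C4-C3. C6-C4 drops to a single bond, and C3-C8 drops to a single bond as well.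

From the structures alone, the forecaster pictured a hydrogen passing between the two chain ends in one cyclic motion. It reasoned that the old bond to hydrogen would stretch while the new one forms, so the two bond changes should go together. No intermediate and no build-up of charge were expected, so the forecaster concluded that the path would have a single stage. The forecaster thought that the hydrogen would bridge two carbons that look alike, and it reasoned that this likeness should make the transition state central. The forecaster argued that the hydrogen must cross a demanding cyclic arrangement, and it thought that the aryl group would give scant help at the saddle point. The fluorine was thought to be too remote to open an ionic route. On the height of the climb the forecaster therefore committed to one value.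

Two conventions are needed for the walk along the path. For the energies, what follows is electronic energy at B3LYP-D3(BJ)/def2-SVP in the gas phase wherever nothing else is named, with each barrier counted from the minimum at the reactant end of the path. For the bonding, the bond orders are of Wiberg's kind, in the IAO basis and the charges are IAO charges.

The place to look on the reactant side is the hydrogen and its two carbon partners, C5 and C8. 26% into the stretch of the path in which the bonds change, the electronic energy at B3LYP-D3(BJ)/def2-SVP in the gas phase stands at 22.3 kcal/mol above the minimum at the reactant end of the path; H5-C8 is 1.77 Å long (bond order 0.13), H5-C5 is 1.14 Å long (0.81). What to watch next is the same pair of distances on the product side of the summit. 95% into that stretch the energy stands at 14.1 kcal/mol; H5-C8 is 1.11 Å long (bond order 0.89), H5-C5 is 2.00 Å long (0.06).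

How high is the saddle point of this path? At the geometry's own level the summit corresponds to a barrier of 32.3 kcal/mol in electronic energy above the minimum at the reactant end of the path at B3LYP-D3(BJ)/def2-SVP in the gas phase. A single-point evaluation on the same geometries returns a barrier of 37.0 kcal/mol in electronic energy above the minimum at the reactant end of the path at ωB97M-V/def2-TZVP//B3LYP-D3(BJ)/def2-SVP in the gas phase. Concerning this height, the blind forecast of 34.0 kcal/mol for the barrier in electronic energy above the minimum at the reactant end of the path at B3LYP-D3(BJ)/def2-SVP in the gas phase lies 1.7 kcal/mol over the calculated value and counts as a hit.

Where along the bond changes does the summit fall? The blind forecast that the transition state would be central holds: judged by how far the bond changes have come, the transition state is central. The profile as a whole is the next matter: the forecast that the path would run in one stage holds: the path has a single stage. There remains the sequence of H5-C5 and H5-C8. The forecast that the two bonds would change together along the path is left without a verdict here.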